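`COc1cccc([C:11]2=[CH:9][CH2:10][CH:5]=[CH:6][CH2:3]2)c1`

The question is how high the barrier of the step below stands, and what that number means once the kind of energy and the starting point of the count are named.

C10 and C3 are the two saturated ring carbons, and they carry H10 and H3. C10 stands between the alkene carbons C9 and C5. C3 stands between the alkene carbon C6 and C11, and C11 bears the ring's one substituent, a methoxyphenyl group. The step as drawn is `COc1cccc([C:11]2=[CH:9][CH2:10][CH:5]=[CH:6][CH2:3]2)c1>>COc1cccc(-[c:11]2[cH:9][cH:10][cH:5][cH:6][cH:3]2)c1.[H][H]`. The step drawn here, read from left to right, is a loss of dihydrogen from a cyclohexa-1,4-diene to an arene. H10-H3 forms, and H10-C10 and C3-H3 break.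

From the structures one would expect a costly transfer. The forecaster reasoned that the two hydrogens would have to bend toward each other. It expected both carbon-hydrogen bonds to stretch considerably before the new bond gained strength. It expected the stabilization of the new arene ring to develop late and to do little for the saddle. The forecaster reasoned that trading two carbon-hydrogen bonds for one hydrogen-hydrogen bond and an arene ring would be close to balanced. Conjugation between the two rings should tip that trade mildly downhill.

For the numbers that answer this, energies are given in electronic energy at ωB97M-V/def2-TZVP//B3LYP-D3(BJ)/def2-SVP in the gas phase, unless something else is named, and a barrier is counted from the reactant at its lowest located minimum. The calculation finds for this saddle point a barrier in electronic energy above the reactant at its lowest located minimum at ωB97M-V/def2-TZVP//B3LYP-D3(BJ)/def2-SVP in the gas phase that comes to 49.3 kcal/mol. As to the height of that climb, the blind forecast of 46.0 kcal/mol for the barrier in electronic energy above the reactant at its lowest located minimum at ωB97M-V/def2-TZVP//B3LYP-D3(BJ)/def2-SVP in the gas phase lies 3.3 kcal/mol under the calculated value.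

That number is one of several for the same saddle point. Electronic energy is the bare start, and the other kinds of energy go on from it. Zero-point energy comes in with a barrier in electronic energy with zero-point energy above the reactant at its lowest located minimum at ωB97M-V/def2-TZVP//B3LYP-D3(BJ)/def2-SVP in the gas phase that comes to 44.7 kcal/mol. Enthalpy brings a barrier in enthalpy above the reactant at its lowest located minimum at ωB97M-V/def2-TZVP//B3LYP-D3(BJ)/def2-SVP in the gas phase that comes to 44.2 kcal/mol. Free energy in its harmonic form shows a barrier in free energy (harmonic, 1 atm) above the reactant at its lowest located minimum at ωB97M-V/def2-TZVP//B3LYP-D3(BJ)/def2-SVP in the gas phase that comes to 45.4 kcal/mol. Low modes after Grimme yield a barrier in free energy (low modes after Grimme, 1 atm) above the reactant at its lowest located minimum at ωB97M-V/def2-TZVP//B3LYP-D3(BJ)/def2-SVP in the gas phase that comes to 45.3 kcal/mol. The standard state fixes the pressure or, for a dissolved species, the concentration at which a free energy is counted. On the molar standard state the harmonic form shows a barrier in free energy (harmonic, 1 M) above the reactant at its lowest located minimum at ωB97M-V/def2-TZVP//B3LYP-D3(BJ)/def2-SVP in the gas phase that comes to 45.4 kcal/mol. The same standard state with low modes after Grimme yields a barrier in free energy (low modes after Grimme, 1 M) above the reactant at its lowest located minimum at ωB97M-V/def2-TZVP//B3LYP-D3(BJ)/def2-SVP in the gas phase that comes to 45.3 kcal/mol.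

A further choice is the starting point of the count. The minimum at the reactant end of the path is a zero of its own, and from it the calculation counts a barrier in electronic energy above the minimum at the reactant end of the path at ωB97M-V/def2-TZVP//B3LYP-D3(BJ)/def2-SVP in the gas phase that comes to 49.3 kcal/mol.

What remains is where the step leads. The path shows a -0.7 kcal/mol reaction energy in electronic energy between the minima at the two ends of the path at ωB97M-V/def2-TZVP//B3LYP-D3(BJ)/def2-SVP in the gas phase. The path also shows a -2.9 kcal/mol reaction energy in electronic energy between the minima at the two ends of the path at B3LYP-D3(BJ)/def2-SVP in the gas phase. The step ends with a 0.4 kcal/mol reaction energy in electronic energy between the separate, relaxed molecules of the two sides at ωB97M-V/def2-TZVP//B3LYP-D3(BJ)/def2-SVP in the gas phase. The blind forecast of -4.0 kcal/mol for the reaction energy in electronic energy between the separate, relaxed molecules of the two sides at ωB97M-V/def2-TZVP//B3LYP-D3(BJ)/def2-SVP in the gas phase lies 4.4 kcal/mol under the calculated value.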